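Question: for the closure of `C[c:7]1[nH][c:4](N)[cH:2][c:1]1O` to `C[C:7]12N[C@@:4]1(N)[CH:2]=[C:1]2O`, how high is the barrier, how long is C4-C7 at the saddle point, and where on the path does the saddle point lie?

The forecaster could see the two drawn structures, the list of bonds that change, the method and the medium. It could see no energy, no distance and no bond order from the calculation.

What anyone can read off the drawing comes first. The reactant is a five-membered ring that holds one nitrogen. C7 and C4 are the two ring carbons next to that nitrogen. C7 bears a methyl group, C4 an amino group and C1 a hydroxyl group, while C2 carries a hydrogen. In the product the new bond C4-C7 forms across the ring. That bond gives a three-membered ring of the nitrogen, C4 and C7, joined along the same bond to a four-membered ring of C7, C4, C2 and C1. No bond of the drawing is lost.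

The forecaster reasoned that the closure would destroy the cyclic pi system of the ring and would put two small rings in its place. It thought that the amino, hydroxyl and methyl groups might soften this cost, but it held that they could not make up for it. On this ground a very high barrier was expected. The forecaster argued that the product should lie well above the reactant, so the saddle point should look like the product. It therefore expected a late transition state. The forecaster assumed that the two carbons would already have come most of the way toward each other at that point.

Now the calculation. Its saddle point has a single imaginary frequency of 342i cm-1, and the reacting atoms C4 and C7 form a ring of three atoms there with the bridging nitrogen. For the geometry the calculation gives C4-C7 measuring 1.85 Å at the transition state, and the same contact ends as C4-C7 measuring 1.49 Å at the product end of the path. A word on definitions is needed here: the charges are IAO charges and the bond orders are of Wiberg's kind, in the IAO basis, at B3LYP-D3(BJ)/def2-SVP. By that count the calculation gives C4-C7 with a bond order of 0.42 at the transition state, and C4-C7 has covered 38% of the way to its product bond order. Beside it stand C1-C7 with a bond order of 1.19, C1-C2 with a bond order of 1.46 and C4-C2 with a bond order of 0.98. On the course of the changes, along the path the bonds change in one stage. The charges on the two joining carbons can be followed as well. The calculation gives a charge of 0.15 e on C4 at the reactant end of the path and a charge of 0.00 e on C7. At the saddle point it gives a charge of 0.34 e on C4 at the transition state and a charge of -0.06 e on C7.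

The energies need a convention: energies are given in electronic energy at ωB97M-V/def2-TZVP//B3LYP-D3(BJ)/def2-SVP in the gas phase, unless something else is named, and a barrier is counted from the minimum at the reactant end of the path. The calculation gives a barrier of 81.1 kcal/mol in electronic energy above the minimum at the reactant end of the path at ωB97M-V/def2-TZVP//B3LYP-D3(BJ)/def2-SVP in the gas phase. For the whole step it gives a reaction energy of 65.7 kcal/mol in electronic energy between the minima at the two ends of the path at ωB97M-V/def2-TZVP//B3LYP-D3(BJ)/def2-SVP in the gas phase.

The verdicts come item by item. On the energy, the blind forecast of 70.0 kcal/mol for the barrier in electronic energy above the minimum at the reactant end of the path at ωB97M-V/def2-TZVP//B3LYP-D3(BJ)/def2-SVP in the gas phase came out 11.1 kcal/mol too low. On the distance, the blind forecast of 1.95 Å for C4-C7 at the transition state came out 0.10 Å too long, which counts as a hit. On the place of the saddle point, the blind forecast that the transition state would be late does not hold: this is an early transition state.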